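`C[CH:5](C)[CH2:6][N:12](C#N)[NH2:10]>>[H]/[N:10]=[N+:12](\C#N)[CH2-:6].C[CH2:5]C` is the first reaction. `C[C:2](C)([CH:1]=O)[CH2:4][CH3:8]>>C[C:2](C)=[CH2:4].O=[CH:1][CH3:8]` is the second reaction. Which stands the higher, the barrier of the cyano hydrazine that sheds propane or the barrier of the branched aldehyde that sheds acetaldehyde, in electronic energy and in free energy?

The first reaction starts from a hydrazine. One of its nitrogens, N12, bears the cyano group and an isobutyl group. The other, N10, belongs to a terminal amino group, and H10 is one of the hydrogens of that group. The isobutyl group runs from N12 through the methylene carbon C6 to C5, a methine carbon that carries two methyl groups.

Three bonds of the hydrazine are on the list of changes. C5-C6 breaks, which cuts the isobutyl group between its methine and methylene carbons. N10-H10 breaks, which takes H10 off the amino group. C5-H10 forms, so the hydrogen from the amino group ends on the methine carbon.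

At the end, C5, its two methyl groups and H10 make up propane. The remaining atoms keep C6, N12, N10 and the cyano group. They are drawn with a double bond between the two nitrogens, a positive formal charge on N12 and a negative formal charge on C6, now a methylene end. The cyano group stays on N12, and N10 still bears a hydrogen. The nitrogen-nitrogen double bond and the pair of formal charges were absent from the starting hydrazine.

The second reaction starts from an aldehyde. Its carbonyl carbon C1 is bonded to C2, a quaternary carbon that carries two methyl groups and an ethyl group. The ethyl group consists of the methylene carbon C4 and the methyl carbon C8.

Here too three bonds form or break, and a fourth changes its order. C2-C1 breaks, which takes the aldehyde group off the quaternary carbon. C4-C8 breaks, which cuts the ethyl group in its middle. C8-C1 forms, so the methyl carbon ends on the carbonyl carbon. C2-C4 rises to a double bond. The reacting atoms C1, C2, C4 and C8 form a ring of four atoms at the transition state.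

At the end, C2, C4 and the two methyl groups on C2 make up isobutene. C1, its oxygen and C8 make up acetaldehyde. The carbon-oxygen double bond stays in place from start to end. Every hydrogen of the aldehyde stays on the carbon that bears it at the start.

Side by side, the two drawings have a common outline. Each reaction has two bonds that break and one that forms, and each cuts a carbon-carbon bond of its alkyl group. The atom that gains a new partner differs: in the first reaction a hydrogen moves from a nitrogen to a carbon, and in the second reaction a methyl carbon moves from one carbon to another. The first reaction holds three nitrogens and ends with formal charges; the second reaction holds one oxygen and ends with neutral, uncharged structures. The hydrogens of the first reaction sit on the methyl groups, the methine carbon, the methylene carbon and the amino group. Those of the second reaction sit on carbons alone, including the carbonyl carbon.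

The hydrazine and the aldehyde stand side by side on the atoms at their changing bonds: one or more of the bonds that form or break in the first reaction end at a hydrogen atom, in the second reaction none does; both start from one molecule and end as more than one; the two are paired because their electronic barriers lie within 5.0 kcal/mol, their heavy atoms within three, they share no molecule and are not of one class.

Each barrier is counted from the minimum at the reactant end of the path; all stand at ωB97M-V/def2-TZVP on geometries from B3LYP-D3(BJ)/def2-SVP in the gas phase. Temperature 298.15 K; zero-point and thermal terms from a frequency calculation at B3LYP-D3(BJ)/def2-SVP.

The barrier of the first reaction, kind by kind, in kcal/mol: 92.6 (electronic energy), 86.9 (with zero-point energy), 86.9 (enthalpy), 87.1 (free energy, harmonic, 1 atm), 86.9 (free energy, low modes after Grimme, 1 M). The second reaction's barrier in kcal/mol: electronic energy 92.0; with zero-point energy 89.1; enthalpy 89.1; free energy (harmonic, 1 atm) 89.8; free energy (low modes after Grimme, 1 M) 89.4.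

Moving the standard state from 1 atm to 1 M leaves both free-energy barriers as they are: in each reaction one species goes in and one saddle point comes out. What is left of the last step once the standard state is set aside, -0.2 in the first reaction and -0.4 kcal/mol in the second, is the low modes' treatment after Grimme.

In electronic energy the two barriers lie within 1.0 kcal/mol of each other; in free energy (low modes after Grimme, 1 M) the second reaction's is the higher by 2.5 kcal/mol. Step by step, the first reaction's barrier less the second's changes by -2.8 with zero-point energy, by 0.0 on the way to enthalpy, by -0.5 on the way to free energy and by +0.2 kcal/mol in the last step: together -3.1 kcal/mol, from +0.6 kcal/mol in electronic energy to -2.5 kcal/mol in free energy (low modes after Grimme, 1 M); a plus raises the first reaction's barrier against the second's. The largest of the four parts is that of zero-point energy; among pairs of this kind (a hydrogen at the changing bonds in one reaction alone; both from one molecule to more than one) chosen as this one is, computed alike, in which one step leads at all, it is that step in 81 of every 100. Adding zero-point energy moves the first reaction's barrier by -5.7 and the second reaction's by -2.9 kcal/mol: the first reaction's step is the lower.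

In the hydrazine as drawn, N10-H10 sits on the terminal amino group, whose nitrogen is bonded to N12, the nitrogen with the cyano group. The drawings show eleven bonds to hydrogen at the start of the first reaction and twelve at the start of the second. Above 2,500 cm-1 the first reaction has eleven modes in the reactant and ten at the saddle point, the second twelve and twelve; in both the first count equals the number of bonds to hydrogen atoms; N10-H10, the one bond to hydrogen that breaks in the first reaction, stands beside one such mode that is missing at its saddle point; the second reaction has no bond to hydrogen that breaks and keeps every such mode.

The first reaction's zero-point step has -4.9 from the modes above 2,500 cm-1 and -0.8 kcal/mol from all other modes together, the second's +0.7 and -3.6 kcal/mol: the part of the modes above 2,500 cm-1 is the lower in the first reaction.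

The zero-point step is the lower where a hydrogen is among the atoms whose bonds form or break, as in 82 of 100 pairs of this kind; here every pair of the kind is counted, whichever step leads, and only the two zero-point steps are compared. The modes above 2,500 cm-1 are the stretches of the bonds to hydrogen; in the first reaction the hydrogen whose bond breaks has no such stretch at the saddle point, and that stretch's zero-point energy comes off the barrier; the modes above 2,500 cm-1 put 5.6 kcal/mol between the two zero-point steps, and all other modes together close 2.8 kcal/mol of that gap again.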